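Student: How high is the barrier for opening `O=C[C@@H]1NC[C@@H]1O` into `OC=CNC=CO`, and what does the transition state look like?

Tutor: The forecaster thought at once of a retro-ene fragmentation of the four-membered ring. Let me set the atoms out, so that you can follow its reasoning. In the labelled reaction `O[C@H:7]1[CH2:8]N[C@H:2]1[CH:5]=[O:6]>>O[CH:7]=[CH:8]N[CH:2]=[CH:5][OH:6]` the aldehyde oxygen O6 takes H8 from the ring carbon C8. The bond O6-H8 forms, C8-H8 breaks, and the ring bond C7-C2 breaks. The nitrogen stays attached to C8 and to C2, so the product is one open chain. The reacting atoms H8, C8, C7, C2, C5 and O6 form a ring of six atoms at the transition state.

The forecaster reasoned that opening the small ring should release energy as soon as the ring bond lengthens. It expected the hydroxyl group and the nitrogen to support the two developing double bonds. It also thought that moving a hydrogen from carbon to oxygen would be demanding, so that the barrier should stay above that of simple rearrangements. For the geometry, the forecaster pictured a ring bond stretched beyond a single bond but still partly intact. The hydrogen was expected to remain nearer to C8 than to O6. The forecaster concluded that the transition state would be central.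

Now to the optimised structures, beginning with the hydrogen. The starting minimum has a C8-H8 distance of 1.10 Å at the reactant end of the path, and the saddle point has a C8-H8 distance of 1.19 Å at the transition state. The forecast of 1.32 Å for C8-H8 came out 0.13 Å too long, which counts as a hit. On the acceptor side, the hydrogen stands at an O6-H8 distance of 1.62 Å.

The ring bond comes next. It starts from a C7-C2 distance of 1.57 Å at the reactant end of the path and reaches a C7-C2 distance of 2.67 Å at the transition state. For this distance, the forecast of 2.08 Å for C7-C2 came out 0.59 Å too short.

How far has each bond come? A word on terms: by bond order is meant the Wiberg bond order in the IAO basis, by charge the IAO charge, at B3LYP-D3(BJ)/def2-SVP. By that count, C7-C2 has made 79% of its change in bond order at the transition state, while C8-H8 has made 27% of its change in bond order. For the new bond to oxygen, O6-H8 has made 23% of its change in bond order. The sequence is stated plainly by the calculation: along the path C8-H8 lags behind C7-C2, and along the path C8-H8 and O6-H8 change together. Yet the path has a single stage. The vibration that carries the molecule over the top has a single imaginary frequency of 491i cm-1, and of the stretching of the three forming and breaking bonds in the imaginary mode, O6-H8 makes up 84%. Averaging gives the overall position: on average the three forming and breaking bonds stand at 43% of their change in bond order at the transition state. On the look of the saddle point, the blind forecast that the transition state would be central holds: this is a central transition state.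

That leaves your question about the height. The convention: energies are given in electronic energy at ωB97M-V/def2-TZVP//B3LYP-D3(BJ)/def2-SVP in the gas phase, unless something else is named, and a barrier is counted from the minimum at the reactant end of the path. The two ends of the path are separated by a reaction energy of 5.3 kcal/mol in electronic energy between the minima at the two ends of the path at ωB97M-V/def2-TZVP//B3LYP-D3(BJ)/def2-SVP in the gas phase. The climb to the saddle point is a barrier in electronic energy above the minimum at the reactant end of the path at ωB97M-V/def2-TZVP//B3LYP-D3(BJ)/def2-SVP in the gas phase that comes to 55.4 kcal/mol. The blind forecast of 33.0 kcal/mol for the barrier in electronic energy above the minimum at the reactant end of the path at ωB97M-V/def2-TZVP//B3LYP-D3(BJ)/def2-SVP in the gas phase came out 22.4 kcal/mol too low.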